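Take the reaction as drawn, `C[C:1](=[CH2:9])[C:2](C)=[CH2:8].CC[C:5](C)=[S:6]>>CC[C@:5]1(C)[CH2:9][C:1](C)=[C:2](C)[CH2:8][S:6]1`, and look at what sits on the reacting atoms. As drawn, from left to right, this step is a hetero-Diels-Alder reaction of a diene with a thiocarbonyl compound. What does the diene `[CH2:9]=[C:1](C)[C:2](=[CH2:8])C` carry? Its two inner carbons, C1 and C2, each bear a methyl group, and C9 and C8 are its unsubstituted methylene ends. And the thiocarbonyl compound `CC[C:5](C)=[S:6]`? Its C5 bears an ethyl group and a methyl group and is double-bonded to S6. Which bonds must change? You can read that off the labels: C9-C5 forms, joining one methylene end to the thiocarbonyl carbon, and C8-S6 forms, joining the other end to sulfur. C9-C1 and C2-C8 each drop to a single bond, C5-S6 drops to a single bond, and C1-C2 rises to a double bond. What is new in the product `CC[C@:5]1(C)[CH2:9][C:1](C)=[C:2](C)[CH2:8][S:6]1`? You now have a six-membered ring that holds S6, and C5 is a stereocentre bearing the ethyl group, the methyl group, S6 and C9. Gas phase, electronic energies, barriers from the separated molecules; the geometries come from B3LYP-D3(BJ)/def2-SVP. From B3LYP-D3(BJ)/def2-SVP to ωB97M-V/def2-TZVP this step's barrier goes from 6.5 kcal/mol to 13.7 kcal/mol: by +7.2 kcal/mol. In its class 148 steps are computed alike, median move +6.1 kcal/mol; eight of ten of those steps lie between +3.9 kcal/mol and +7.2 kcal/mol: this step lies at the upper edge of that span. The barrier at ωB97M-V/def2-TZVP of a next step computed alike is estimated by its barrier at B3LYP-D3(BJ)/def2-SVP with the class's median added, give or take 2.2 kcal/mol: eight of ten or more of the steps counted came within the allowance. With nothing added this step's barriers at B3LYP-D3(BJ)/def2-SVP and at ωB97M-V/def2-TZVP lie 7.2 kcal/mol apart; adding the median gives 12.6 kcal/mol and leaves 1.1 kcal/mol: within the allowance. This step is one of the 148 steps counted.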